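Can you walk me through this step, from the molecules on the left to the ones on the right, bond by bond?

Gladly. We start at the reactant end, with the two molecules as drawn: `C[S:8]C.Fc1cc(F)cc([C:6](=[O:9])[O:5][OH:4])c1>>C[S:8](C)=[O:4].Fc1cc(F)cc([C:6]([OH:9])=[O:5])c1`.

The first partner, `C[S:8]C`, has S8 with two methyl groups on it. The second, `[O:9]=[C:6]([O:5][OH:4])c1cc(F)cc(F)c1`, is a benzene ring with two fluorine atoms and one peracid group. C6 stands on the ring. It carries O9 by a double bond and O5 by a single bond, O5 is joined to O4, and O4 carries H4.

Now read the right side. In `C[S:8](C)=[O:4]`, S8 carries O4 by a double bond. In `[O:5]=[C:6]([OH:9])c1cc(F)cc(F)c1`, the former H4 sits on O9, and C6 carries O5 by a double bond. The ring and its two fluorine atoms are the same on both sides, and so are the two methyl groups.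

Set side by side, the drawings say that two bonds form, S8-O4 and H4-O9, and two break, O4-H4 and O4-O5. H4 and O4 start bonded to each other and end on different atoms: O4 goes to S8, and H4 goes to O9. In the acid group, C6-O9 drops to a single bond and O5-C6 rises to a double bond.

The step drawn here, read from left to right, is an oxidation of a sulfide or thiophene at sulfur by a peracid.

We need a common footing for the numbers. Barriers are counted from the complex of the two partners; unless something else is named they are given in electronic energy, in the gas phase, at B3LYP-D3(BJ)/def2-SVP. Bond orders are Wiberg bond orders in the IAO basis.

The atoms to watch are S8 and O4, the oxygen that has to leave O5, with H4 still on O4 and O9 across from it. At 26% of the stretch of the path in which the bonds change the electronic energy at B3LYP-D3(BJ)/def2-SVP in the gas phase is 10.6 kcal/mol above the complex of the two partners, with S8-O4 at 2.30 Å (bond order 0.29), H4-O9 at 1.74 Å (0.11), O4-H4 at 1.00 Å (0.75), O4-O5 at 1.68 Å (0.67).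

Where does the transition state lie as O4 passes from O5 to S8? The transition state comes at 38% of the stretch of the path in which the bonds change.

The climb to that saddle point on the way to S8-O4 comes out as a barrier in electronic energy above the complex of the two partners at B3LYP-D3(BJ)/def2-SVP in the gas phase that comes to 11.4 kcal/mol. Next to it, for the same transfer of O4 to S8, stands a barrier in electronic energy above the complex of the two partners at ωB97M-V/def2-TZVP//B3LYP-D3(BJ)/def2-SVP in the gas phase that comes to 17.5 kcal/mol.

How far have the bond changes around O4 come there? Judged by how far the bond changes have come, the transition state is early. S8-O4 is further along than O4-H4 at the transition state, and O4-O5 is further along than O4-H4 at the transition state.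

Do the bonds at O4 and H4 change together or one after the other? Along the path O4-O5 changes before O4-H4. Along the path H4-O9 lags behind S8-O4. For the pair at H4, along the path H4-O9 and O4-H4 change together. H4-O9 is half changed at 89% of the stretch of the path in which the bonds change, and O4-H4 is half changed at 91% of that stretch.

Now the atom to look at is H4, between O4 and O9, with S8-O4 and O4-O5 beside it. At 99% of the stretch of the path in which the bonds change the electronic energy at B3LYP-D3(BJ)/def2-SVP in the gas phase is 16.9 kcal/mol below the complex of the two partners, with S8-O4 at 1.61 Å (bond order 1.06), H4-O9 at 1.13 Å (0.59), O4-H4 at 1.46 Å (0.26), O4-O5 at 2.32 Å (0.02).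

The point at 99% of that stretch is not the path's end: its energy stands 29.4 kcal/mol above the minimum at the product end of the path. The calculation gives a reaction energy of -46.3 kcal/mol in electronic energy between the minima at the two ends of the path at B3LYP-D3(BJ)/def2-SVP in the gas phase. The def2-SVP basis is too small for the bonds of oxidised sulfur. On the same geometries the more reliable ωB97M-V/def2-TZVP gives this step a reaction energy of -57.0 kcal/mol.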